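Student: For `C=CC[N+:5](=[CH2:8])[O-:1].CC(C)O[CH:3]=[CH2:6]>>C=CC[N:5]1[CH2:8][CH2:6][C@@H:3](OC(C)C)[O:1]1`, how high is the barrier, and how far does that number differ from level to level?

Tutor: Let us take it from the structures. Two bonds have to be made, C8-C6 and O1-C3. In the same step C8-N5 drops to a single bond, and C6-C3 drops to a single bond. The step drawn here, read from left to right, is a 1,3-dipolar cycloaddition of a nitrone to an alkene.

Read the left side with care. N5 carries the positive charge, O1 carries the negative charge, and C8 is the methylene end joined to N5 by the double bond. N5 also keeps its chain with the terminal alkene. On the other partner, C3 bears the isopropoxy group and C6 is the methylene end of the double bond. C8 joins C6 and O1 joins C3, so the drawn product closes a ring through N5, C8, C6, C3 and O1.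

The structures come from B3LYP-D3(BJ)/def2-SVP: the saddle point and the minima on both sides were optimised there, and every other level here is a single point on them. At the saddle point the reacting atoms form a ring of five atoms, and with the isopropoxy group as reference group the arrangement is endo.

Two questions are open now. How high is the barrier at the level of the optimisation? What do the single points give for this saddle point?

One convention comes ahead of the energies: here the level is B3LYP-D3(BJ)/def2-SVP in the gas phase, energies are told in electronic energy and a barrier is measured from the separated molecules, save where something else is named. For this step the calculation finds a barrier of 4.5 kcal/mol in electronic energy above the separated molecules at B3LYP-D3(BJ)/def2-SVP in the gas phase. A single point on those structures gives a barrier of 11.5 kcal/mol in electronic energy above the separated molecules at M06-2X/def2-TZVP//B3LYP-D3(BJ)/def2-SVP in the gas phase. The remaining single point yields a barrier of 11.8 kcal/mol in electronic energy above the separated molecules at ωB97X-D/def2-TZVP//B3LYP-D3(BJ)/def2-SVP in the gas phase.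

Now look at the two ends of the step. The optimised structures give a reaction energy of -37.1 kcal/mol in electronic energy between the separate, relaxed molecules of the two sides at B3LYP-D3(BJ)/def2-SVP in the gas phase. Beside it stands a reaction energy of -39.1 kcal/mol in electronic energy between the separate, relaxed molecules of the two sides at M06-2X/def2-TZVP//B3LYP-D3(BJ)/def2-SVP in the gas phase. The remaining single point yields a reaction energy of -37.3 kcal/mol in electronic energy between the separate, relaxed molecules of the two sides at ωB97X-D/def2-TZVP//B3LYP-D3(BJ)/def2-SVP in the gas phase.

What separates each single-point barrier from the barrier at the level of the optimisation? Start with M06-2X/def2-TZVP: set against B3LYP-D3(BJ)/def2-SVP, M06-2X/def2-TZVP//B3LYP-D3(BJ)/def2-SVP raises the barrier, counted from the separated molecules, by 7.0 kcal/mol; both barriers are in electronic energy in the gas phase. Then comes ωB97X-D/def2-TZVP: set against B3LYP-D3(BJ)/def2-SVP, ωB97X-D/def2-TZVP//B3LYP-D3(BJ)/def2-SVP raises the barrier, counted from the separated molecules, by 7.3 kcal/mol; both barriers are in electronic energy in the gas phase.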